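A: Begin with what the forecaster could see. It had the two drawn structures, `CC(=O)[C:6](C)(C)[N:9](O)[N:3]=O` and `CC(=O)C(C)(C)/[N+]([O-])=N/O`, the list of bonds that change, the method and the medium. It had no energy, no length and no optimised geometry.

B: And what do the drawings themselves say?

A: C6 carries two methyl groups and an acetyl group. In the reactant it is bonded to N9, the nitrogen with the hydroxyl group. N9 is bonded to N3, the nitroso nitrogen. C6-N9 breaks and C6-N3 forms. In the product N3 is drawn with a positive formal charge and an oxide oxygen, and the link between the two nitrogens is drawn double.

B: So the carbon moves from one nitrogen to its neighbour. How did the forecaster get from there to a barrier?

A: The forecaster pictured a bridged arrangement in which C6 would be bound to both nitrogens through stretched bonds. It reasoned that a tertiary carbon should tolerate partial cationic character at that point, and that this should ease the shift. It thought the acetyl group would work the other way, but it expected the two methyl groups to count for more. The forecaster judged an uncatalysed shift of this kind to be costly all the same, because it thought the nitroso nitrogen a poor site for attack on carbon.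

B: And the geometry?

A: The forecaster expected the two stretched bonds to be close in length, with the forming one a little longer than the breaking one. It assumed that reactant and product would lie near each other in energy, so the transition state should sit in the middle of the path.

B: Take the lengths, then. Where does the forming bond stand?

A: The optimised saddle point has C6-N3 measuring 2.18 Å at the transition state. The forecast of 2.12 Å for C6-N3 is 0.06 Å shorter than the calculated value and counts as a hit.

B: And the bond that is being given up?

A: The same structure shows C6-N9 measuring 2.29 Å. For this distance, the forecast of 2.02 Å for C6-N9 is 0.27 Å shorter than the calculated value. The guess that the forming bond would be the longer of the two does not hold: the breaking bond is the longer.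

B: Lengths alone do not tell how far each bond has come. What are the bond orders built on?

A: A word on definitions: charges are IAO charges and bond orders are Wiberg bond orders in the IAO basis, at B3LYP-D3(BJ)/def2-SVP. On that footing C6-N9 has made 75% of its change in bond order at the transition state, while C6-N3 has made 26% of its change in bond order.

B: And the two averaged?

A: In the calculation the two forming and breaking bonds have made 50% of their change in bond order on average. As to where the saddle point lies, the blind forecast that the transition state would be central holds: the saddle point is central.

B: That leaves the height. From where is it counted?

A: The convention is this: barriers are counted from the minimum at the reactant end of the path; unless something else is named they are given in electronic energy, in the gas phase, at M06-2X/def2-TZVP//B3LYP-D3(BJ)/def2-SVP. The migration of C6 has a barrier in electronic energy above the minimum at the reactant end of the path at M06-2X/def2-TZVP//B3LYP-D3(BJ)/def2-SVP in the gas phase that comes to 48.1 kcal/mol.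

B: How does that stand against the figure given beforehand?

A: The blind forecast of 39.0 kcal/mol for the barrier in electronic energy above the minimum at the reactant end of the path at M06-2X/def2-TZVP//B3LYP-D3(BJ)/def2-SVP in the gas phase lies 9.1 kcal/mol under the calculated value.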